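`C[C:4](=[O:2])[C@H:3](c1ccncc1)[SiH3:9]>>C/[C:4]([O:2][SiH3:9])=[CH:3]/c1ccncc1`

`C[C:4](=[O:2])[C@H:3](c1ccco1)[SiH3:9]>>C/[C:4]([O:2][SiH3:9])=[CH:3]/c1ccco1`

As drawn, from left to right, either reaction is a 1,3-shift of a silyl group from carbon to oxygen.

The 4-pyridyl member and the 2-furyl member share the same working part: a methyl ketone, with C4 as the carbonyl carbon and O2 as its oxygen. Next to C4 stands C3, which carries one hydrogen, a silyl group through Si9, and a ring. As drawn, C3 is a stereocentre. The bond changes are the same in both members. Si9-O2 forms and Si9-C3 breaks. C3-C4 rises to a double bond, and C4-O2 drops to a single bond. The methyl group stays on C4 and the hydrogen stays on C3.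

The one thing changed is the ring on C3. The 4-pyridyl member carries a six-membered ring with one nitrogen, joined to C3 through the ring carbon opposite that nitrogen. The 2-furyl member carries a five-membered ring with one oxygen, joined to C3 through a ring carbon bonded to that oxygen. In each member the ring sits directly on a reacting atom, C3, the carbon that parts from silicon. Every bond inside the ring is drawn alike on both sides of the arrow. Each product is a silyl enol ether, with the ring on the alkene carbon C3 and the silyl group on O2.

The numbers compared are electronic energies at B3LYP-D3(BJ)/def2-SVP; both media use one set of geometries, optimised in the gas phase; two barriers that lie 1.0 kcal/mol or less apart count as too close to call; a barrier means, for both members, the height above the reactant at its lowest located minimum. In the gas phase the calculation gives 30.6 kcal/mol for the 4-pyridyl member and 32.5 kcal/mol for the 2-furyl member, a gap of 1.9 kcal/mol with the 4-pyridyl member as the lower. In a conductor-like polarizable continuum model of toluene the barrier is 30.6 kcal/mol for the 4-pyridyl member and 32.6 kcal/mol for the 2-furyl member; the 4-pyridyl member's is the lower by 2.0 kcal/mol. Between the gas phase and the conductor-like model of toluene the two barriers move by 0.0 kcal/mol (the 4-pyridyl member) and +0.1 kcal/mol (the 2-furyl member); with its sign, as the 2-furyl member's barrier less the 4-pyridyl member's, the gap reads +1.9 kcal/mol and then +2.0 kcal/mol: a move of 0.1 kcal/mol. Across 150 counted pairs of 150 reactions in this class, the same change of medium moves a barrier by 0.4 kcal/mol in the median and a pair's gap by 0.3 kcal/mol, sizes without sign; eight of ten gaps move by 0.6 kcal/mol or less; taken over the 98 pairs whose gap is called in the gas phase: the same order in the conductor-like model of toluene in 92, the other order in none, too close to call in 6; this pair is among those counted. For a further pair of this class, take the gap in the gas phase as the estimate of the gap in the conductor-like model of toluene, usually to within 0.6 kcal/mol; the barriers themselves move somewhat further: 0.4 kcal/mol in the median against 0.3 kcal/mol, less than twice as far; the 0.6 kcal/mol comes from the spread of the gaps' moves and says nothing of the error of the continuum model. The gap of this pair moves by 0.1 kcal/mol, which lies within the 0.6 kcal/mol that covers eight cases of ten; the 4-pyridyl member has the lower barrier in the gas phase and in the conductor-like model of toluene alike: the order holds.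

How often such an estimate holds was counted on some computed cases of the class; for further cases it may hold less often.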